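For the addition `[H]/N=[C:3](\N)[O:8]N.C[CH:9]=[CH2:4]>>[H]/N=[C:3](\N)[CH2:4][C@H:9](C)[O:8]N`, how high is the barrier, and what is the reaction energy? The answer is wanted in the following convention. Bond orders (Wiberg, IAO basis) and IAO charges are ours, at B3LYP-D3(BJ)/def2-SVP on the geometries of the RGD1 data set. The saddle point and the energies are that set's own: electronic energies at B3LYP-D3/TZVP in the gas phase, each side as the set optimised it, each molecule on its own. The set assigned the saddle point to this reaction with a trained classifier, and it reports no path followed from it at a DFT level.

The solution begins with the drawn structures. In the reactant `[H]/N=[C:3](\N)[O:8]N`, the amidine carbon C3 carries the oxygen O8, which in turn bears an amino group. The partner `[CH2:4]=[CH:9]C` offers a double bond between the methylene carbon C4 and the methyl-bearing carbon C9. In the product `[H]/N=[C:3](\N)[CH2:4][C@H:9](C)[O:8]N`, C3 is bonded to C4 and O8 to C9. Two bonds therefore form, C4-C3 and C9-O8, and one bond, C3-O8, breaks, while C9-C4 drops to a single bond. The alkene is in effect inserted between carbon and oxygen, and the reacting atoms make a ring of four atoms at the saddle point.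

What does that ring look like? The optimised saddle point has 1.95 Å for C4-C3 and 1.92 Å for C9-O8 and 1.63 Å for C3-O8 at the transition state. How far has each bond come? In terms of bond order, C4-C3 has made 48% of its change in bond order, C9-O8 has made 39% of its change in bond order, and C3-O8 has made 39% of its change in bond order. Where does the saddle point then stand between the two sides? By these shares, the transition state is central, with a synchronicity of 0.93 at the transition state.

How high is the climb? The calculation gives a 51.4 kcal/mol barrier above the separate reactants. What does the exchange of bonds return? The computed balance is a -21.3 kcal/mol reaction energy. For the back reaction one finds a reverse barrier above the product that comes to 72.7 kcal/mol.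

In short: a barrier of 51.4 kcal/mol above the separate reactants at B3LYP-D3/TZVP; a reaction energy of -21.3 kcal/mol at B3LYP-D3/TZVP. A second calculation, at the more reliable ωB97M-V/def2-TZVP//B3LYP-D3(BJ)/def2-SVP and with each molecule at its lowest located minimum, gives this step a forward barrier of 61.8 kcal/mol.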